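`COC(=O)[C:1](C#N)=[N+:2]=[N-:5].O=C[CH:7]=[CH2:9]`

Ring to watch: five atoms, C1, N2, N5, C7 and C9, in `COC(=O)[C:1](C#N)=[N+:2]=[N-:5].O=C[CH:7]=[CH2:9]>>COC(=O)[C@:1]1(C#N)[N:2]=[N:5][C@H:7](C=O)[CH2:9]1`. The step drawn here, read from left to right, is a 1,3-dipolar cycloaddition of a diazo compound to an alkene.

Left side, two molecules. The diazo compound `COC(=O)[C:1](C#N)=[N+:2]=[N-:5]` is a methyl ester. Its diazo carbon C1 carries the ester group, a cyano group and no hydrogen. In the chain of C1, N2 and N5, the drawing puts a formal plus on N2 and a formal minus on the end atom N5. The alkene `[CH2:9]=[CH:7]C=O` is propenal: C7 carries the aldehyde group and one hydrogen, and C9 is a methylene end. Right side, one molecule: `COC(=O)[C@@:1]1(C#N)[CH2:9][C@@H:7](C=O)[N:5]=[N:2]1`, a neutral ring holding both nitrogens. Two bonds are new there. C1-C9 forms between the diazo carbon and the methylene end. N5-C7 forms between the end nitrogen and the carbon bearing the aldehyde group. C1-N2 drops to a single bond, and C9-C7 drops to a single bond. The formal charges on N2 and N5 are gone. C1 and C7 are stereocentres on the right side, each drawn with a defined configuration.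

Throughout this class two molecules become one; energies, geometries and harmonic frequencies alike come from B3LYP-D3(BJ)/def2-SVP, gas phase; a reaction energy here is the product side's energy less the reactant side's, taken between the separate, relaxed molecules of the two sides. This step's reaction energy is -19.6 kcal/mol in electronic energy and -16.1 kcal/mol with zero-point energy: a correction of +3.5 kcal/mol. Joining two molecules into one turns part of their free motion into vibrations; each vibration holds zero-point energy even at absolute zero, and the product side carries more of that energy. Over 22,029 computed steps of every class in which two molecules become one (up to 28 non-hydrogen atoms), the corrections have their median at +4.5 kcal/mol; +3.4 kcal/mol to +5.6 kcal/mol holds four in five; without a class to go by, the estimate is the electronic reaction energy plus 4.5 kcal/mol, give or take 1.1 kcal/mol. That margin comes from the classes counted, most of them cycloadditions, and holds less often outside them. Among 719 counted steps of this class the median correction is +4.9 kcal/mol; +4.1 kcal/mol to +5.6 kcal/mol holds four in five; this step lies under that range. The reaction energy with zero-point energy of a further step of this class is estimated by its electronic reaction energy plus 4.9 kcal/mol, the margin being 0.8 kcal/mol (how far that range reaches from its median); the two margins come from how far the corrections scatter; the error of the level itself is in neither. Worked on this step, the rule by the count of molecules gives -15.1 kcal/mol; computed: -16.1 kcal/mol; 1.0 kcal/mol apart, inside the count's margin of 1.1 kcal/mol. Worked with the class's median, -19.6 kcal/mol plus 4.9 kcal/mol comes to -14.7 kcal/mol, 1.4 kcal/mol from the computed -16.1 kcal/mol, outside the class's margin of 0.8 kcal/mol; here the coarser rule comes nearer.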